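Question: which bonds change in `C[C@@H:8]1[CH:9]=[C:6](c2cccc(F)c2)[CH2:5][C:2]1=[O:4]>>C/[CH:8]=[CH:9]\[C:6](c1cccc(F)c1)=[CH2:5].[C-:2]#[O+:4]`, and how high is the barrier of this step?

Answer: the bonds to be broken are C8-C2 and C5-C2, and none has to be made between atoms that start apart. Both of them end at C2, the carbonyl carbon of the ketone. The reactant is drawn as a five-membered ring running C2, C8, C9, C6, C5 and back to C2. C8 carries the methyl group and one hydrogen, and it is the stereocentre of the reactant. C6 carries the fluorophenyl group, with the fluorine meta to the ring bond. C5 is the methylene between C6 and C2. C9-C6 is the one carbon-carbon double bond of the ring.

Cutting the two bonds at C2 releases C2 and O4 as carbon monoxide, drawn with a formal negative charge on C2 and a formal positive charge on O4. C2-O4 rises to a triple bond. The remaining four ring carbons form an open chain, C8, C9, C6, C5. Each end of that chain has lost its bond to C2. C8-C9 rises to a double bond, and C6-C5 rises to a double bond. C9-C6 drops to a single bond between them. The drawn diene carries the methyl group on C8 and the fluorophenyl group on C6, has C5 as its methylene end, and has its C8-C9 double bond drawn cis. Six bonds change in the same step: two break, four change their order, and the ring is gone. The open question is the height of the barrier for this change.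

No structure was relaxed in a solvent: each number there rests on single points at the gas-phase geometries and is set against the gas phase; energies are electronic, at B3LYP-D3(BJ)/def2-SVP, the barrier counted from the minimum at the reactant end of the path; 0.5 kcal/mol or less counts as about the same. The calculation gives a barrier of 58.0 kcal/mol in the gas phase for the loss of carbon monoxide from the ring. In the conductor-like model acetonitrile raises the barrier by 2.3 kcal/mol and toluene raises it by 1.2 kcal/mol. In SMD acetonitrile raises the barrier by 3.7 kcal/mol and toluene raises it by 2.7 kcal/mol. Between the conductor-like model and SMD the barrier differs most for toluene: by 1.5 kcal/mol, SMD's being the higher. The charges are IAO charges. The labelled atoms are the ring atoms C8, C9, C6 and C5 and the carbonyl pair C2 and O4: at them C8-C2 and C5-C2 break, C8-C9 and C6-C5 rise to double bonds, C9-C6 drops to a single bond and C2-O4 rises to a triple bond. At the transition state the labelled atoms bear 0.40 e less charge, signs aside, than at the reactant end of the path. In every 100 steps computed alike whose labelled atoms bear over 0.10 e less charge, signs aside, at the transition state, acetonitrile in the conductor-like model lowers the barrier in 31, raises it in 31 and leaves it about the same in 38: this step belongs to the 31 with the higher barrier; in SMD acetonitrile raises this step's barrier.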